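The bonds that have to be made in `CC(=O)[C:4]#[N+:2][O-:1].C1CC1[C:7]#[CH:9]>>CC(=O)[c:4]1[n:2][o:1][c:7](C2CC2)[cH:9]1` are C4-C9 and O1-C7, and no bond has to be broken outright. Start with the left-hand partner, `CC(=O)[C:4]#[N+:2][O-:1]`. It is a nitrile oxide with an acetyl group on C4: C4 is triply bonded to N2, N2 carries the formal plus charge, and O1 carries the formal minus charge and is joined to N2 by a single bond. C4 and O1 are the two ends of that three-atom chain, and those are the atoms that take on new bonds. The other partner, `[CH:9]#[C:7]C1CC1`, is a terminal alkyne: C7 carries the cyclopropyl group, C9 carries the one hydrogen, and a triple bond joins the two.

The product settles who goes with whom. In `CC(=O)[c:4]1[cH:9][c:7](C2CC2)[o:1][n:2]1`, C4 is bound to C9 and O1 is bound to C7. So the oxygen ends up on the alkyne carbon with the cyclopropyl group, and the carbon with the acetyl group ends up on the carbon with the hydrogen. C4-N2 drops to a double bond and C9-C7 drops to a double bond, as drawn. N2-O1 is drawn single on both sides. The new ring has five atoms as drawn, O1, N2, C4, C9 and C7, and the product carries no formal charges. Neither the cyclopropyl ring nor the acetyl group has a bond that changes. Both new bonds form in the same step, and at its transition state the reacting atoms form a ring of five atoms. How high is that step?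

Energies are electronic, at B3LYP-D3(BJ)/def2-SVP; the barrier is counted from the complex of the two partners; each number in a solvent rests on single points at the gas-phase geometries and is set against the gas phase; 0.5 kcal/mol or less counts as about the same. The calculation gives this ring closure a barrier of 10.9 kcal/mol in the gas phase. For acetonitrile, the conductor-like model raises the barrier by 0.5 kcal/mol; SMD raises it by 1.0 kcal/mol: the first counts as about the same as in the gas phase. For toluene, the conductor-like model raises the barrier by 0.2 kcal/mol; SMD raises it by 0.7 kcal/mol: the first counts as about the same as in the gas phase. Acetonitrile and toluene leave the barrier about where the other does, 0.3 kcal/mol apart, both in the conductor-like model. Charges are IAO charges. The labelled atoms are O1, N2 and C4 of the nitrile oxide and C7 and C9 of the alkyne; C4-C9 and O1-C7 form at them, and C4-N2, C9-C7 and N2-O1 are existing bonds whose order changes. Signs aside, the labelled atoms bear 0.22 e less charge at the transition state than at the reactant end of the path. In every 100 steps computed alike whose labelled atoms bear over 0.10 e less charge, signs aside, at the transition state, acetonitrile in the conductor-like model lowers the barrier in 31, raises it in 33 and leaves it about the same in 36: this step belongs to the 36 with about the same barrier; in SMD acetonitrile raises this step's barrier.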